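Start at the reactant end, with every bond still as drawn, and ask only what the structure itself tells. The reactant is `C/C(=[C-:6]/C)[N+:2](=[O:8])[CH3:5]`. N2 carries a formal positive charge, a double bond to O8, and the methyl carbon C5. C6 carries the formal negative charge and is joined by a double bond to the carbon that holds N2. The product is `CC(=[C:6](C)[CH3:5])[N:2]=[O:8]`. There C5 sits on C6, N2 keeps its double bond to O8, and the formal charges are gone.

What has to change, then, can be read directly from the two drawings. C5-N2 breaks. C5-C6 forms. The methyl group passes from nitrogen to carbon across one intervening atom, in a single step as drawn: `C/C(=[C-:6]/C)[N+:2](=[O:8])[CH3:5]>>CC(=[C:6](C)[CH3:5])[N:2]=[O:8]`.

That leaves several things that the drawings cannot tell. How long are the two bonds at C5 where the change sets in, and what does the energy amount to there? Where on the path does the transition state lie? How does C5 stand between N2 and C6 at that place? And how high is the barrier?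

Two conventions must be fixed, or the numbers mean nothing. For the bonds, by bond order is meant the Wiberg bond order in the IAO basis, by charge the IAO charge. For the energies, unless something else is named, an energy here is an electronic energy at B3LYP-D3(BJ)/def2-SVP in the gas phase, and a barrier is counted from the minimum at the reactant end of the path.

Now to the start of the stretch, where the thing to look at is the methyl carbon and its distances to N2 and to C6. In the calculation, 1% into the stretch of the path in which the bonds change, the electronic energy at B3LYP-D3(BJ)/def2-SVP in the gas phase stands at 10.1 kcal/mol above the minimum at the reactant end of the path; C5-C6 is 2.48 Å long (bond order 0.04), C5-N2 is 1.55 Å long (0.91).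

The next thing to ask is whether the bonds at C5 change in separate phases or in a single one. On this, along the path the bonds change in one stage.

A sceptic then wants the location of the top, given as a position and as a judgement on that position. The computed path shows that the transition state comes at 40% of the stretch of the path in which the bonds change. Further, judged by how far the bond changes have come, the transition state is early.

What does the molecule look like at that place? The same two distances and the same two bond orders at C5 are the quantities to read. The optimised saddle point belongs to the point where, 40% into the stretch of the path in which the bonds change, the electronic energy at B3LYP-D3(BJ)/def2-SVP in the gas phase stands at 24.8 kcal/mol above the minimum at the reactant end of the path; C5-C6 is 2.21 Å long (bond order 0.33), C5-N2 is 1.90 Å long (0.54).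

It remains to ask where each of the two bonds reaches its midpoint. For the bond to nitrogen, C5-N2 is half changed at 43% of the stretch of the path in which the bonds change. For the bond to carbon, C5-C6 is half changed at 52% of that stretch.

The last question is the height of the climb, and whether one level is enough to trust it. The path itself yields a barrier of 24.8 kcal/mol in electronic energy above the minimum at the reactant end of the path at B3LYP-D3(BJ)/def2-SVP in the gas phase. A single-point energy on the same geometries gives a barrier of 20.1 kcal/mol in electronic energy above the minimum at the reactant end of the path at ωB97M-V/def2-TZVP//B3LYP-D3(BJ)/def2-SVP in the gas phase.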